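In `C[C:1]1(C)[C:9](=O)[O:4][C@H:6]1C(=O)C(F)(F)F>>C[C:1](C)=[C:9]=O.O=C(C(F)(F)F)[CH:6]=[O:4]`, the bonds that have to break are C1-C6 and O4-C9. The step drawn here, read from left to right, is a [2+2] cycloreversion of a beta-lactone to a ketene and a carbonyl compound. The reactant `C[C:1]1(C)[C:9](=O)[O:4][C@H:6]1C(=O)C(F)(F)F` is a four-membered cyclic ester with a trifluoroacetyl group as ring substituent. C9 is the carbonyl carbon of that ester, and O4 is its ring oxygen, bonded to C9 and to C6. C1 carries two methyl groups. C6 carries one hydrogen and the trifluoroacetyl group, and it is the stereocentre of the reactant. Cutting the two bonds leaves two pairs of ring atoms, C1 with C9 and C6 with O4. These pairs were bonded already in the ring, and the product side holds no bond between atoms that were unbonded in the reactant. One product, `C[C:1](C)=[C:9]=O`, is the ketene: C1-C9 rises to a double bond, and C9 now bears two double bonds, one to C1 and one to its carbonyl oxygen. The other product, `O=C(C(F)(F)F)[CH:6]=[O:4]`, is the carbonyl compound: C6-O4 rises to a double bond. C6 is there an aldehyde carbon with its hydrogen, and the stereocentre of the reactant is gone. Throughout this class one molecule becomes two; both reaction energies are taken between the separate, relaxed molecules of the two sides, the reactant side's energy being taken off the product side's; the geometries, the harmonic frequencies and the energies all come from one level, B3LYP-D3(BJ)/def2-SVP in the gas phase. This step's reaction energy is 40.4 kcal/mol in electronic energy and 36.0 kcal/mol with zero-point energy: a correction of -4.4 kcal/mol. Every vibration keeps some energy even at absolute zero, its zero-point energy; where one molecule splits, some of its vibrations turn into translation and rotation of the two parts, which takes from the product side's zero-point energy. Across all classes, over 8,144 computed steps in which one molecule becomes two (none larger than 24 non-hydrogen atoms), the median of the corrections is -3.8 kcal/mol and four in five fall between -5.0 kcal/mol and -2.4 kcal/mol; a step of an unknown class can go by this: take 3.8 kcal/mol off its electronic reaction energy, give or take 1.4 kcal/mol. Set apart as this class, 167 counted steps show a median correction of -5.1 kcal/mol, with -5.8 kcal/mol to -4.6 kcal/mol for four in five; this step lies over that range. The class's rule gives a further step's reaction energy with zero-point energy as its electronic reaction energy less 5.1 kcal/mol, give or take 0.7 kcal/mol (how far that range reaches from its median); neither margin says how accurate a reaction energy is at this level: each measures the spread of the correction. For this step the count of molecules alone leads to 36.6 kcal/mol, the calculation to 36.0 kcal/mol: a gap of 0.6 kcal/mol, inside the count's margin of 1.4 kcal/mol. The class's rule on this step: 40.4 kcal/mol less 5.1 kcal/mol gives 35.3 kcal/mol, 0.7 kcal/mol from the computed 36.0 kcal/mol, inside the class's margin of 0.7 kcal/mol; here the coarser rule comes nearer; a step beyond the end of the class's range that lies nearer the median can still lie inside the class's margin, which is that range's longer side.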